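I start with what is drawn: `C[C:5](=[NH:6])[O:1][CH2:4]/[CH:8]=[CH:3]/c1ccc(Br)cc1>>C[C:5]([NH:6][C@@H:3](c1ccc(Br)cc1)[CH:8]=[CH2:4])=[O:1]`. C5 carries a methyl group. N6 is doubly bonded to C5, and O1 links C5 to the methylene carbon C4. C4 is bonded to C8, and C8 is doubly bonded to C3, which carries the bromophenyl ring.

As drawn, from left to right, this step is a [3,3]-sigmatropic rearrangement of an allylic imidate to an amide (the Overman type).

I commit to the bond changes. N6-C3 forms and O1-C4 breaks. C5-O1 rises to a double bond, while N6-C5 drops to a single bond. C4-C8 rises to a double bond, while C8-C3 drops to a single bond.

What should this cost? From these structures one would expect the amide to lie below the imidate. The forecaster reasoned that the carbon-oxygen double bond and amide nitrogen would be worth more than the carbon-nitrogen double bond and ether-like oxygen. It reasoned that the alkene would surrender its conjugation with the bromophenyl ring, and that this should take back part of the gain. For the climb, the forecaster pictured a transition state with O1-C4 largely broken and N6-C3 largely unformed. It reasoned that the aryl group at C3 would be pulled out of full conjugation. It also reasoned that the methyl on C5 would give no comparable electronic help.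

Now I go to the calculation. At the saddle point the reacting atoms form a ring of six atoms, and that ring is a chair. I need a convention for the energies. Unless something else is named, barriers are counted from the reactant at its lowest located minimum and given in electronic energy, in the gas phase, at ωB97M-V/def2-TZVP//B3LYP-D3(BJ)/def2-SVP.

The calculation gives a 41.5 kcal/mol barrier at ωB97M-V/def2-TZVP//B3LYP-D3(BJ)/def2-SVP in the gas phase, in electronic energy, above the reactant at its lowest located minimum. The blind forecast of 29.0 kcal/mol for the barrier in electronic energy above the reactant at its lowest located minimum at ωB97M-V/def2-TZVP//B3LYP-D3(BJ)/def2-SVP in the gas phase turned out 12.5 kcal/mol too low.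

Next I move the zero and find a 41.5 kcal/mol barrier at ωB97M-V/def2-TZVP//B3LYP-D3(BJ)/def2-SVP in the gas phase, in electronic energy, above the minimum at the reactant end of the path.

I turn to the level. With the saddle point and the minima on both sides kept as optimised at B3LYP-D3(BJ)/def2-SVP, the barrier in electronic energy above the reactant at its lowest located minimum in the gas phase comes to 37.2 kcal/mol at B3LYP-D3(BJ)/def2-SVP, 35.4 kcal/mol at B3LYP-D3(BJ)/def2-TZVP, 43.6 kcal/mol at ωB97X-D/def2-SVP, 41.9 kcal/mol at ωB97X-D/def2-TZVP and 41.5 kcal/mol at ωB97M-V/def2-TZVP.

My reference is the geometry's own level. Changing the basis, from B3LYP-D3(BJ)/def2-SVP to B3LYP-D3(BJ)/def2-TZVP//B3LYP-D3(BJ)/def2-SVP the barrier, counted from the reactant at its lowest located minimum, falls by 1.8 kcal/mol; both barriers are in electronic energy in the gas phase. Changing the functional, from B3LYP-D3(BJ)/def2-SVP to ωB97X-D/def2-SVP//B3LYP-D3(BJ)/def2-SVP the barrier, counted from the reactant at its lowest located minimum, rises by 6.4 kcal/mol; both barriers are in electronic energy in the gas phase. Changing functional and basis, from B3LYP-D3(BJ)/def2-SVP to ωB97X-D/def2-TZVP//B3LYP-D3(BJ)/def2-SVP the barrier, counted from the reactant at its lowest located minimum, rises by 4.7 kcal/mol; both barriers are in electronic energy in the gas phase.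

The continuum models come last. For acetonitrile, at B3LYP-D3(BJ)/def2-SVP, in electronic energy, a conductor-like polarizable continuum model of acetonitrile in place of the gas phase lowers the barrier, counted from the reactant at its lowest located minimum, by 2.5 kcal/mol. With the second model, at B3LYP-D3(BJ)/def2-SVP, in electronic energy, the SMD (solvation model based on density) continuum model of acetonitrile in place of the gas phase lowers the barrier, counted from the reactant at its lowest located minimum, by 2.1 kcal/mol. For toluene, at B3LYP-D3(BJ)/def2-SVP, in electronic energy, a conductor-like polarizable continuum model of toluene in place of the gas phase lowers the barrier, counted from the reactant at its lowest located minimum, by 1.3 kcal/mol. Then toluene again, at B3LYP-D3(BJ)/def2-SVP, in electronic energy, the SMD (solvation model based on density) continuum model of toluene in place of the gas phase moves the barrier, counted from the reactant at its lowest located minimum, by 0.7 kcal/mol: the two values count as about the same.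

Last comes where the step leads, the amide `C=C[C@@H](NC(C)=O)c1ccc(Br)cc1`. I get a reaction energy of -13.8 kcal/mol at ωB97M-V/def2-TZVP//B3LYP-D3(BJ)/def2-SVP in the gas phase, in electronic energy, between the reactant and the product, each at its lowest located minimum. The blind forecast of -14.0 kcal/mol for the reaction energy in electronic energy between the reactant and the product, each at its lowest located minimum at ωB97M-V/def2-TZVP//B3LYP-D3(BJ)/def2-SVP in the gas phase turned out 0.2 kcal/mol too low, which counts as a hit.

I also get a reaction energy of -10.5 kcal/mol at ωB97M-V/def2-TZVP//B3LYP-D3(BJ)/def2-SVP in the gas phase, in electronic energy, between the minima at the two ends of the path.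

I finish with a reaction energy of -11.2 kcal/mol at B3LYP-D3(BJ)/def2-SVP in the gas phase, in electronic energy, between the minima at the two ends of the path.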